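`[H]/N=[C:2](\OC)[NH:9][CH:7]=[O:5]`

Let us start with the ring in which the bonds change: at the saddle point the reacting atoms C2, N9, C7 and O5 close a ring of four. We draw the reactant, `[H]/N=[C:2](\OC)[NH:9][CH:7]=[O:5]`, on the left of the board. C2 carries a methoxy group and an imine nitrogen, and it is tied through N9 to the formyl carbon C7, which holds O5 by a double bond. On the right we draw the product, `[H]/N=[C:2](\OC)[O:5]/[CH:7]=[N:9]/[H]`. Here C2 hangs on O5, and N9 sits at the end of the chain as an imine nitrogen with its hydrogen.

What has to happen between the two drawings? C2-O5 forms. C2-N9 breaks. C7-O5 drops to a single bond, and N9-C7 rises to a double bond. So the carbon C2, with its two groups, walks from one end of the formamide unit to the other, and C7 stays between N9 and O5 throughout.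

Now we need energies, and with them a convention: energies are given in electronic energy at B3LYP-D3(BJ)/def2-SVP in the gas phase, unless something else is named, and a barrier is counted from the minimum at the reactant end of the path. The saddle point and the minima on both sides were optimised there, and whatever else we write on the board is a single point on those structures.

How high is the climb, and how does the number move when we change the level? To begin, the calculation gives a 56.5 kcal/mol barrier in electronic energy above the minimum at the reactant end of the path at B3LYP-D3(BJ)/def2-SVP in the gas phase, and beside it a reaction energy in electronic energy between the minima at the two ends of the path at B3LYP-D3(BJ)/def2-SVP in the gas phase that comes to 19.8 kcal/mol.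

Now we go down the board, one line at a time. Next the calculation gives a 56.7 kcal/mol barrier in electronic energy above the minimum at the reactant end of the path at B3LYP/def2-SVP//B3LYP-D3(BJ)/def2-SVP in the gas phase. As for the shift, going from B3LYP-D3(BJ)/def2-SVP to B3LYP/def2-SVP//B3LYP-D3(BJ)/def2-SVP, in electronic energy in the gas phase, moves the barrier, counted from the minimum at the reactant end of the path, by 0.2 kcal/mol, which counts as about the same. The product end comes with a reaction energy in electronic energy between the minima at the two ends of the path at B3LYP/def2-SVP//B3LYP-D3(BJ)/def2-SVP in the gas phase that comes to 19.5 kcal/mol.

We move on to the third line. The calculation gives a 57.0 kcal/mol barrier in electronic energy above the minimum at the reactant end of the path at M06-2X/def2-TZVP//B3LYP-D3(BJ)/def2-SVP in the gas phase, and going from B3LYP-D3(BJ)/def2-SVP to M06-2X/def2-TZVP//B3LYP-D3(BJ)/def2-SVP, in electronic energy in the gas phase, moves the barrier, counted from the minimum at the reactant end of the path, by 0.5 kcal/mol, which counts as about the same. For the two ends it gives a reaction energy in electronic energy between the minima at the two ends of the path at M06-2X/def2-TZVP//B3LYP-D3(BJ)/def2-SVP in the gas phase that comes to 15.7 kcal/mol.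

One line remains on our board. The calculation gives a 55.2 kcal/mol barrier in electronic energy above the minimum at the reactant end of the path at ωB97M-V/def2-TZVP//B3LYP-D3(BJ)/def2-SVP in the gas phase, with a reaction energy in electronic energy between the minima at the two ends of the path at ωB97M-V/def2-TZVP//B3LYP-D3(BJ)/def2-SVP in the gas phase that comes to 16.5 kcal/mol. As for the shift, going from B3LYP-D3(BJ)/def2-SVP to ωB97M-V/def2-TZVP//B3LYP-D3(BJ)/def2-SVP, in electronic energy in the gas phase, lowers the barrier, counted from the minimum at the reactant end of the path, by 1.2 kcal/mol.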